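What is the barrier of the reaction `O=c1o[cH:3][cH:8][cH:4][cH:1]1.C[C:5]#[C:9]Br>>C[C:5]1=[C:9](Br)[C@H:1]2C(=O)O[C@@H:3]1[CH:8]=[CH:4]2`, and how does its number depend on the level of theory?

In the ring, C1 stands next to the lactone carbonyl carbon and C3 is bonded to the ring oxygen. These two carbons are the ends of the chain C1, C4, C8, C3. On the alkyne, C5 carries the methyl group and C9 carries the bromine. Two bonds form: C1-C9 and C3-C5. C1-C4 drops to a single bond, C8-C3 drops to a single bond, C5-C9 drops from a triple to a double bond, and C4-C8 rises to a double bond.

The step drawn here, read from left to right, is a Diels-Alder reaction of a 2-pyrone with an alkyne.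

The forecaster reasoned that the ring oxygen would donate into C3 while the carbonyl would withdraw from C1. The forecaster expected this delocalization to stabilise the diene, and the cycloaddition would have to disrupt it. The forecaster judged the alkyne to be only weakly activated. The forecaster expected the orientation to get no strong electronic help. The linear alkyne would also have to bend considerably, and the rigid bicyclic product would be a poorer outcome than a flexible cyclohexene. The forecaster concluded that the barrier would lie above that of a simple diene and alkyne. Trading two pi bonds for two sigma bonds should pay strongly, but the lost ring delocalization and the bridged lactone would take back a large share of that gain.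

What follows is electronic energy at ωB97M-V/def2-TZVP on geometries from B3LYP-D3(BJ)/def2-SVP in the gas phase wherever nothing else is named, with each barrier counted from the separated molecules. The step has a barrier of 25.1 kcal/mol in electronic energy above the separated molecules at ωB97M-V/def2-TZVP//B3LYP-D3(BJ)/def2-SVP in the gas phase. The blind forecast of 29.0 kcal/mol for the barrier in electronic energy above the separated molecules at ωB97M-V/def2-TZVP//B3LYP-D3(BJ)/def2-SVP in the gas phase came out 3.9 kcal/mol too high.

Turning to the level of theory, on the geometries optimised at B3LYP-D3(BJ)/def2-SVP, the saddle point's and those of the minima on both sides, the barrier in electronic energy above the separated molecules in the gas phase comes to 20.8 kcal/mol at B3LYP-D3(BJ)/def2-SVP, 23.3 kcal/mol at B3LYP-D3(BJ)/def2-TZVP, 19.3 kcal/mol at PBE0-D3(BJ)/def2-SVP and 25.1 kcal/mol at ωB97M-V/def2-TZVP. Measured against the geometry's own level, in electronic energy in the gas phase, the change from B3LYP-D3(BJ)/def2-SVP to B3LYP-D3(BJ)/def2-TZVP//B3LYP-D3(BJ)/def2-SVP raises the barrier, counted from the separated molecules, by 2.5 kcal/mol. In the second comparison, in electronic energy in the gas phase, the change from B3LYP-D3(BJ)/def2-SVP to PBE0-D3(BJ)/def2-SVP//B3LYP-D3(BJ)/def2-SVP lowers the barrier, counted from the separated molecules, by 1.5 kcal/mol.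

The step leads to the product `CC1=C(Br)[C@@H]2C=C[C@H]1OC2=O`. The calculation finds a reaction energy of -37.6 kcal/mol in electronic energy between the minima at the two ends of the path at ωB97M-V/def2-TZVP//B3LYP-D3(BJ)/def2-SVP in the gas phase. The geometry's own level gives a reaction energy of -33.1 kcal/mol in electronic energy between the minima at the two ends of the path at B3LYP-D3(BJ)/def2-SVP in the gas phase. The separate molecules give a reaction energy of -43.6 kcal/mol in electronic energy between the separate, relaxed molecules of the two sides at ωB97M-V/def2-TZVP//B3LYP-D3(BJ)/def2-SVP in the gas phase. The blind forecast of -29.0 kcal/mol for the reaction energy in electronic energy between the separate, relaxed molecules of the two sides at ωB97M-V/def2-TZVP//B3LYP-D3(BJ)/def2-SVP in the gas phase came out 14.6 kcal/mol too high.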